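`Cl/[CH:7]=[CH:2]/[CH:4]=[CH2:6].O=C1OC(=O)[CH:9]=[CH:5]1`

Look with me at the ring of atoms in which the bonds change: C6, C4, C2, C7, C9 and C5, six atoms that make up the ring of reacting atoms at the saddle point, in the endo arrangement. Where do they come from? Four belong to the diene `Cl/[CH:7]=[CH:2]/[CH:4]=[CH2:6]`, a chain from C7, which bears the chlorine, through C2 and C4 to the methylene end C6. The other two, C9 and C5, are the ring double bond of the anhydride `O=C1OC(=O)[CH:9]=[CH:5]1`.

Now read the product, `O=C1OC(=O)[C@@H:9]2[C@H:7](Cl)[CH:2]=[CH:4][CH2:6][C@H:5]12`. C6-C5 forms and C7-C9 forms. C6-C4 drops to a single bond, C2-C7 drops to a single bond, C5-C9 drops to a single bond, and C4-C2 rises to a double bond. That is everything the drawings tell you.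

What do the drawings leave open? How high is the barrier, and how does its value depend on the level at which you ask? Before any energy, you need the convention: what follows is electronic energy at B3LYP-D3(BJ)/def2-SVP in the gas phase wherever nothing else is named, with each barrier counted from the separated molecules. The saddle point and the minima on both sides were optimised there, and every other level is a single point on those structures.

Start with the geometry's own level. The calculation finds a barrier in electronic energy above the separated molecules at B3LYP-D3(BJ)/def2-SVP in the gas phase that comes to 6.7 kcal/mol. And the reaction energy? For the cycloadduct you get a reaction energy in electronic energy between the separate, relaxed molecules of the two sides at B3LYP-D3(BJ)/def2-SVP in the gas phase that comes to -45.6 kcal/mol.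

Next, take the same functional with its dispersion term left out. Here you meet a barrier in electronic energy above the separated molecules at B3LYP/def2-SVP//B3LYP-D3(BJ)/def2-SVP in the gas phase that comes to 18.3 kcal/mol. What does that term do to the barrier? The answer is that at B3LYP-D3(BJ)/def2-SVP, in electronic energy, the D3(BJ) dispersion term lowers the barrier, counted from the separated molecules, by 11.6 kcal/mol. The product side comes with a reaction energy in electronic energy between the separate, relaxed molecules of the two sides at B3LYP/def2-SVP//B3LYP-D3(BJ)/def2-SVP in the gas phase that comes to -35.2 kcal/mol.

Then turn to the third level. What does it say of the same step? It yields a barrier in electronic energy above the separated molecules at ωB97X-D/def2-SVP//B3LYP-D3(BJ)/def2-SVP in the gas phase that comes to 11.4 kcal/mol, and beside it stands a reaction energy in electronic energy between the separate, relaxed molecules of the two sides at ωB97X-D/def2-SVP//B3LYP-D3(BJ)/def2-SVP in the gas phase that comes to -52.5 kcal/mol. How does this barrier stand against the one you started from? Write this down: set against B3LYP-D3(BJ)/def2-SVP, ωB97X-D/def2-SVP//B3LYP-D3(BJ)/def2-SVP raises the barrier, counted from the separated molecules, by 4.7 kcal/mol, both in electronic energy in the gas phase. Outside that comparison, ωB97M-V/def2-TZVP, which benchmarks usually find more accurate, gives this step a barrier of 14.0 kcal/mol and a reaction energy of -45.3 kcal/mol on the same geometries.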